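Take the drawing first: `C[N-:3][N+:8]#[C:9]c1ccc(F)cc1.c1csc([C:6]#[CH:5])c1>>C[n:3]1[n:8][c:9](-c2ccc(F)cc2)[c:6](-c2cccs2)[cH:5]1`. On the left, N3 carries a methyl group and a formal negative charge, and it is bonded to N8, which carries the formal positive charge. N8 is triple-bonded to C9, and C9 carries a phenyl ring with fluorine at the position opposite. The partner is a terminal alkyne: C5 carries a hydrogen, and C6 carries a thiophene ring, joined through the ring carbon next to sulfur. As drawn, from left to right, this step is a 1,3-dipolar cycloaddition of a nitrile imine to an alkyne.

Two bonds form. C9-C6 joins the carbon with the fluorinated ring to the inner alkyne carbon, and N3-C5 joins the nitrogen with the methyl group to the end carbon of the alkyne. On the right, N3, N8, C9, C6 and C5 make a ring of five atoms. Counting around it from N3, the atoms run N8, then C9, then C6, then C5, and back to N3. The methyl group stays on N3, the fluorinated ring on C9, the thiophene ring on C6 and the hydrogen on C5, while N8 carries no group at all. The two rings therefore stand on neighbouring carbons, C9 and C6. Neither the fluorine nor the sulfur is bonded to a reacting atom; each sits out on its own ring. The two bonds drawn triple on the left, C9-N8 and C6-C5, now lie inside the new ring. The drawing leaves open how high the climb is and where along the path its top lies.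

For the numbers that come now, energies are given in electronic energy at B3LYP-D3(BJ)/def2-SVP in the gas phase, unless something else is named, and a barrier is counted from the complex of the two partners. Likewise, bond orders are Wiberg bond orders in the IAO basis.

Where does the transition state lie? The transition state lies at 23% of the stretch of the path in which the bonds change. Judged by how far the bond changes have come at the transition state, 16% on average (under 40% early, over 60% late), the transition state is early; the per cent of the stretch says where it lies on the way, which is another measure.

How far apart do C9 and C6 stand there, and N3 and C5? 23% into the stretch of the path in which the bonds change, the electronic energy at B3LYP-D3(BJ)/def2-SVP in the gas phase stands at 11.5 kcal/mol above the complex of the two partners; C9-C6 is 2.47 Å long (bond order 0.17), N3-C5 is 2.25 Å long (0.24).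

How high is the climb to the transition state? The calculation puts it at an 11.5 kcal/mol barrier in electronic energy above the complex of the two partners at B3LYP-D3(BJ)/def2-SVP in the gas phase. Beside that stands a 12.9 kcal/mol barrier in electronic energy above the complex of the two partners at ωB97M-V/def2-TZVP//B3LYP-D3(BJ)/def2-SVP in the gas phase.

Along the path the bonds change in one stage. What do C9-C6 and N3-C5 look like on the other side of the top? 77% into the stretch of the path in which the bonds change, the electronic energy at B3LYP-D3(BJ)/def2-SVP in the gas phase stands at 45.4 kcal/mol below the complex of the two partners; C9-C6 is 1.79 Å long (bond order 0.91), N3-C5 is 1.61 Å long (1.00). At 77% of that stretch the path is not yet at its end: the energy there lies 55.3 kcal/mol above the minimum at the product end of the path. The step has a reaction energy in electronic energy between the minima at the two ends of the path at B3LYP-D3(BJ)/def2-SVP in the gas phase that comes to -100.7 kcal/mol.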